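`Fc1c(F)c(F)c([C:1]2=[CH:2][C:6](=[O:3])[C:4](=[O:5])[O:10]2)c(F)c1F`

The bonds that have to break are O10-C4 and C4-C6, and you can find both in the reaction as drawn: `Fc1c(F)c(F)c([C:1]2=[CH:2][C:6](=[O:3])[C:4](=[O:5])[O:10]2)c(F)c1F>>Fc1c(F)c(F)c([C:1]([CH:2]=[C:6]=[O:3])=[O:10])c(F)c1F.[C-:4]#[O+:5]`. As drawn, from left to right, this step is a loss of carbon monoxide from a furan-2,3-dione to an alpha-oxoketene. What do you have on the left? The reactant is `[O:3]=[C:6]1[CH:2]=[C:1](c2c(F)c(F)c(F)c(F)c2F)[O:10][C:4]1=[O:5]`, and its ring has five atoms: C1, C2, C6, C4 and O10. C1 and C2 are joined by a double bond, C6 carries the carbonyl oxygen O3, C4 carries the carbonyl oxygen O5, and O10 links C4 back to C1. The two carbonyl carbons, C6 and C4, are neighbours, joined by C4-C6 itself.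

What is attached at these atoms? C1 bears the pentafluorophenyl group, and the two aryl carbons next to the point of attachment each carry a fluorine. C2 bears one hydrogen, the only hydrogen in the molecule. C6 and C4 bear nothing beyond their ring neighbours and their carbonyl oxygens.

Now, where does C4 go? Cut O10-C4 and C4-C6, and C4 departs with O5 as `[C-:4]#[O+:5]`. C4-O5 rises to a triple bond, from the double bond drawn in the reactant. What remains is an open chain, `[O:3]=[C:6]=[CH:2][C:1](=[O:10])c1c(F)c(F)c(F)c(F)c1F`. Walk along it from the aryl group. O10 stays on C1, and O10-C1 rises to a double bond, giving a new carbonyl on the carbon that bears the fluorinated ring. C2-C1 drops to a single bond. C6-C2 rises to a double bond, and C6 is now the middle carbon of the ketene, with C2 on one side and O3 on the other. O3-C6 is drawn double on both sides.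

Does anything form between atoms that start apart? No: apart from the two breaks, every change is a change of order between atoms already bonded. The hydrogen stays on C2, and the aryl ring with its five fluorines comes through as drawn. So one molecule gives two. At the saddle point, what share of their change have the two breaking bonds made?

Counted from the minimum at the reactant end of the path, the energies are electronic, at B3LYP-D3(BJ)/def2-SVP in the gas phase; how far a bond has come is measured by the share made of its change in Wiberg bond order from end to end of the path. This step's barrier is 27.0 kcal/mol and its reaction energy +17.0 kcal/mol. At the saddle point O10-C4 measures 2.08 Å (bond order 0.24) and C4-C6 measures 2.04 Å (bond order 0.39). At the saddle point the two breaking bonds have come 66% of their way on the mean; its class, 307 steps computed alike, has a median of 68%, with eight of ten from 66% to 74%: this step lies at the lower edge of that span, within a point of its end. Of these steps the half with a reaction energy of +19.0 kcal/mol or under has its saddle points at a median of 67%, the other half at 72%: in this class the bonds have come less far at the saddle points of the less uphill steps; this step is of the less uphill half. Three classes, computed alike and ordered by their median reaction energies, each with that median and, behind it, the median of how far the bonds have come at its saddle points: a 1,3-dipolar cycloaddition of a nitrile ylide to an imine, 31 steps: -57.1 kcal/mol, 26%; a [3,3]-sigmatropic rearrangement of an allylic cyanate or thiocyanate to an isocyanate or isothiocyanate, 165 steps: -29.7 kcal/mol, 38%; this step's class, 307 steps: +19.0 kcal/mol, 68%. In 79 of every 100 steps of this step's class the bond that stands in O10-C4's place is further along at the saddle point than the one in C4-C6's, in 0 the other way round; in 21 the two are level or no call can be made; in this step O10-C4 is the further along. Within 6 points of the median of this step's class: there lie eight of ten or more of its steps, and so much a next step of the class has to allow for; less far the less uphill that next step is. On the same geometries the more reliable ωB97M-V/def2-TZVP gives this step a reaction energy of +9.6 kcal/mol. At ωB97M-V/def2-TZVP the median reaction energy for this step's class would be about +12 kcal/mol in place of +19.0 kcal/mol.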